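What can be read off the drawings before any energy is known? In `C=CC[N+:6](=[CH2:5])[O-:8]` the carbon C5 is an unsubstituted methylene end, doubly bonded to N6, which carries the allyl group and the oxygen O8. In `CC(=O)[C:3]#[CH:1]` the carbon C3 bears the acetyl group and C1 bears only hydrogen. The product `C=CC[N:6]1[CH2:5][C:3](C(C)=O)=[CH:1][O:8]1` holds a ring of five atoms. C5-C3 forms and O8-C1 forms. C5-N6 drops to a single bond, and the triple bond between C3 and C1 is drawn as a double bond in the product.

How high would one place the climb from the structures alone? The forecaster reasoned that the bare methylene end of the dipole and the acetyl group on the alkyne should both ease the addition. On the energy released, the forecaster argued that trading two pi bonds for two sigma bonds should pay well. It reasoned that the ring double bond left next to the acetyl group should add to the release.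

Before any number can be weighed, its terms must be known: the level is ωB97M-V/def2-TZVP//B3LYP-D3(BJ)/def2-SVP in the gas phase and the energies are given in electronic energy, unless something else is named; a barrier is counted from the separated molecules. On those terms the saddle point stands at a barrier in electronic energy above the separated molecules at ωB97M-V/def2-TZVP//B3LYP-D3(BJ)/def2-SVP in the gas phase that comes to 7.0 kcal/mol. As to the height of that climb, the blind forecast of 13.0 kcal/mol for the barrier in electronic energy above the separated molecules at ωB97M-V/def2-TZVP//B3LYP-D3(BJ)/def2-SVP in the gas phase came out 6.0 kcal/mol too high. The ring closure comes with a reaction energy of -58.3 kcal/mol in electronic energy between the separate, relaxed molecules of the two sides at ωB97M-V/def2-TZVP//B3LYP-D3(BJ)/def2-SVP in the gas phase. The blind forecast of -40.0 kcal/mol for the reaction energy in electronic energy between the separate, relaxed molecules of the two sides at ωB97M-V/def2-TZVP//B3LYP-D3(BJ)/def2-SVP in the gas phase came out 18.3 kcal/mol too high.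

From where else can the same saddle point be counted? The two partners form a complex, and from it the calculation finds a barrier in electronic energy above the complex of the two partners at ωB97M-V/def2-TZVP//B3LYP-D3(BJ)/def2-SVP in the gas phase that comes to 12.9 kcal/mol. How far apart do the two zeros lie at the level of the geometry itself? There, counted from the complex of the two partners the barrier in electronic energy at B3LYP-D3(BJ)/def2-SVP in the gas phase is 8.9 kcal/mol higher than counted from the separated molecules. One caution: in a basis of this size each partner borrows the other's basis functions once the two are close, which lowers the complex and the transition state by a few kcal/mol against the separated molecules (basis-set superposition).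

What does a change of level do on the same geometries? Side by side, the barrier in electronic energy above the separated molecules in the gas phase, always with the saddle point and the minima on both sides as optimised at B3LYP-D3(BJ)/def2-SVP, comes to 1.3 kcal/mol at B3LYP-D3(BJ)/def2-SVP, 8.5 kcal/mol at B3LYP/6-31G(d), 6.3 kcal/mol at B3LYP-D3(BJ)/def2-TZVP, 3.9 kcal/mol at ωB97X-D/def2-SVP and 7.0 kcal/mol at ωB97M-V/def2-TZVP. And what does a surrounding medium do to the count? For the one continuum, going from the gas phase to the SMD (solvation model based on density) continuum model of toluene at B3LYP-D3(BJ)/def2-SVP, in electronic energy, raises the barrier, counted from the separated molecules, by 1.5 kcal/mol. For the other, going from the gas phase to the SMD (solvation model based on density) continuum model of acetonitrile at B3LYP-D3(BJ)/def2-SVP, in electronic energy, raises the barrier, counted from the separated molecules, by 2.1 kcal/mol.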